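`C[C:8]([CH:9]=[CH2:5])=[CH2:2].O=C1C=CC(=O)[CH:4]=[C:6]1Br>>C[C:8]1=[CH:9][CH2:5][C@@H:4]2C(=O)C=CC(=O)[C@:6]2(Br)[CH2:2]1`

`Cl[C:8]([CH:9]=[CH2:5])=[CH2:2].O=C1C=CC(=O)[CH:4]=[C:6]1Br>>O=C1C=CC(=O)[C@H:4]2[CH2:5][CH:9]=[C:8](Cl)[CH2:2][C@@:6]12Br`

The two reactions drawn here belong to one class: read from left to right, each is a Diels-Alder reaction.

The methyl member and the chloro member start from the same dienophile, a bromobenzoquinone: a six-membered ring with two carbonyl groups, in which the double bond C4-C6 carries hydrogen on C4 and bromine on C6. Each also has a diene with the same four-carbon chain, C2, C8, C9 and C5, with its double bonds at C8-C2 and C5-C9. In the methyl member that diene is isoprene, in the chloro member chloroprene.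

In both, two bonds form: C5-C4 and C2-C6. No bond breaks. C8-C2, C5-C9 and C4-C6 each drop to a single bond, and C9-C8 rises to a double bond.

The one group that changes sits on C8: a methyl group in the methyl member, a chlorine atom in the chloro member. C8 is an inner carbon of the diene. It gains no new bond itself and stands next to C2, which does.

Each product holds a new six-membered ring of C4, C5, C9, C8, C2 and C6. This ring shares C4 and C6 with the old quinone ring, which keeps both carbonyl groups and its other double bond. Bromine stays on C6, and the methyl group or chlorine atom stays on C8.

Gaps of 1.0 kcal/mol or less are left uncalled; the kind of energy and the medium stay the same throughout: electronic energy, in the gas phase; both members' barriers are counted from the separated molecules; both levels are asked on one set of geometries, optimised at B3LYP-D3(BJ)/def2-SVP. Each member's transition state is the exo one; the endo paths are not compared here.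

For the methyl member the barrier at B3LYP-D3(BJ)/def2-SVP is 10.1 kcal/mol, for the chloro member it is 11.6 kcal/mol: the methyl member has the lower one, by 1.5 kcal/mol.

The methyl member's barrier stands at 13.6 kcal/mol and the chloro member's at 15.1 kcal/mol at B3LYP-D3(BJ)/def2-TZVP: the two lie 1.5 kcal/mol apart, and the methyl member has the lower barrier.

Between B3LYP-D3(BJ)/def2-SVP and B3LYP-D3(BJ)/def2-TZVP the two barriers move by +3.5 kcal/mol (the methyl member) and +3.5 kcal/mol (the chloro member): taken as the chloro member's barrier less the methyl member's, the gap is +1.5 kcal/mol before the change and after, no move to the tenth.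

Across 3,505 counted pairs of 3,749 reactions in this class, the median size of a barrier's move is 4.1 kcal/mol, that of a gap's move 0.3 kcal/mol; 0.7 kcal/mol or less holds for eight of ten gaps; of the 2,051 pairs whose gap is called at B3LYP-D3(BJ)/def2-SVP, the order is kept at B3LYP-D3(BJ)/def2-TZVP by 1,809, turned round by 2 and too close to call for 240; this pair is one of those counted.

As for a further pair of this class, the estimate of the gap at B3LYP-D3(BJ)/def2-TZVP is the gap at B3LYP-D3(BJ)/def2-SVP, to within 0.7 kcal/mol in eight cases of ten; the barriers themselves move at least twice as far: 4.1 kcal/mol in the median against 0.3 kcal/mol; the 0.7 kcal/mol comes from the spread of the gaps' moves and holds nothing of the error of either level.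

Here the gap moves by 0.0 kcal/mol and so lies within the 0.7 kcal/mol that eight of ten keep; the methyl member has the lower barrier at B3LYP-D3(BJ)/def2-SVP and at B3LYP-D3(BJ)/def2-TZVP alike: the order holds.

How often such an estimate holds was counted on some computed cases of the class; for further cases it may hold less often.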